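At the reactant end of the path, before any bond has started to change, one molecule stands alone, and the whole step as drawn is `C[Si](C)(C)c1cc[c:8](-[c:4]2[n:5][o:7][c:9](=O)[o:3]2)o1>>C[Si](C)(C)c1cc[c:8]([N:5]=[C:4]=[O:3])o1.O=[C:9]=[O:7]`.

As drawn, from left to right, this step is a loss of carbon dioxide from a dioxazolone to an isocyanate (the Lossen type).

What is the reactant made of? Two five-membered rings joined by a single bond. One is a furan, with one ring oxygen and four ring carbons. The other is the dioxazolone, whose ring runs from C4 to N5, O7, C9 and O3 and back to C4. The bond between the two rings is C8-C4.

What does each reacting atom carry? C8 is a furan carbon. Its neighbours are the furan oxygen, a ring carbon that bears hydrogen, and C4. C4 has three neighbours: C8, N5 and O3. N5 has two, C4 and O7, and carries no group of its own. C9 is bonded to O7 and O3 and also bears a carbonyl oxygen outside the ring.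

Where is the trimethylsilyl group? It sits on the other furan carbon next to the ring oxygen. It is bonded to none of the labelled atoms, and it stands in the same place on the furan in the isocyanate.

Which bonds have to break? Three do. C8-C4 breaks, which frees the furan from C4. N5-O7 breaks and C9-O3 breaks, which opens the dioxazolone at two places.

Which bond forms? One does: C8-N5 forms, and the furan ends up on nitrogen.

What becomes of the remaining atoms? They part into two molecules. N5, C4 and O3 stay linked as a chain, and C4-O3 rises to a double bond. This chain is the isocyanate group on the furan. C9 keeps its carbonyl oxygen and O7, and O7-C9 rises to a double bond. These three atoms leave as carbon dioxide. All of these changes belong to the same step, with one saddle point between the dioxazolone and the two products.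

A bond's progress is the share made of its change in Wiberg bond order from end to end of the path; the energies, electronic, in the gas phase, at B3LYP-D3(BJ)/def2-SVP, count from the minimum at the reactant end of the path.

The step has a barrier of 39.1 kcal/mol and a reaction energy of -47.8 kcal/mol.

The saddle point has C8-N5 at 2.08 Å (bond order 0.21), C8-C4 at 1.49 Å (bond order 0.89), N5-O7 at 1.95 Å (bond order 0.35) and C9-O3 at 1.99 Å (bond order 0.28).

At the saddle point the four forming and breaking bonds have come 43% of their way on the mean; its class, 65 steps computed alike, has a median of 45%, with eight of ten from 44% to 46%: this step lies at the lower edge of that span, within a point of its end.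

Halved at the median of their reaction energies, -46.0 kcal/mol, these steps show a median of 45% at the saddle points of the more downhill half and of 46% in the other half: within a point of each other: in this class the two halves do not part; this step is of the more downhill half.

Three classes, computed alike and ordered by their median reaction energies, each with that median and, behind it, the median of how far the bonds have come at its saddle points: this step's own class, 65 steps: -46.0 kcal/mol, 45%; 614 steps of the kind a hetero-Diels-Alder reaction of a diene with a heterodienophile: -15.4 kcal/mol, 43%; 58 steps of the kind a 1,5-electrocyclisation of a vinyldiazo compound to a 3H-pyrazole: -2.4 kcal/mol, 41%.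

Eight of ten or more of the steps of this step's class keep within one point of its median; allow for as much on a next step of the class. At the more reliable ωB97M-V/def2-TZVP the median reaction energy for the 1,5-electrocyclisation of a vinyldiazo compound to a 3H-pyrazole would be about -9 kcal/mol in place of -2.4 kcal/mol.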